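`C[C:1](C)(/[CH:3]=[CH:8]/F)[S:6][C:9]#[N:7]`

A: The bonds change in a ring of six reacting atoms at the saddle point: S6, C1, C3, C8, N7 and C9, in the step `C[C:1](C)(/[CH:3]=[CH:8]/F)[S:6][C:9]#[N:7]>>C[C:1](C)=[CH:3][C@H:8](F)[N:7]=[C:9]=[S:6]`.

B: Walk me through the drawing. What is joined to what at the start?

A: In the reactant, S6 is bonded to C1, and C9 stands between S6 and N7. C1 carries the two methyl groups and C3, while C8 carries the fluorine. N7 is the end of the cyano group.

B: And what changes on the way across?

A: S6-C1 breaks and N7-C8 forms. C3-C8 drops to a single bond, and C1-C3 rises to a double bond. C9-S6 rises to a double bond, and N7-C9 drops to a double bond. In the product, S6 is the terminal atom of the chain through C9 and N7.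

As drawn, from left to right, this step is a [3,3]-sigmatropic rearrangement of an allylic cyanate or thiocyanate to an isocyanate or isothiocyanate.

B: Where were the structures optimised?

A: The saddle point and the minima on both sides were optimised at B3LYP-D3(BJ)/def2-SVP, in gas phase. Each other level is a single point on those structures: B3LYP-D3(BJ)/def2-TZVP is the same functional with another basis set, and PBE0-D3(BJ)/def2-SVP is another functional with the original basis set.

B: So three questions stand open. How high is the barrier at each level, how far does each level stand from the geometry's own, and what is the reaction energy? Take the shifts ahead of the barriers, and fix the convention.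

A: Unless the sentence names something else, read every energy as electronic energy at B3LYP-D3(BJ)/def2-SVP in the gas phase and every barrier as measured from the reactant at its lowest located minimum.

B: What does the change of basis set do to the barrier?

A: With B3LYP-D3(BJ)/def2-SVP as the reference, B3LYP-D3(BJ)/def2-TZVP//B3LYP-D3(BJ)/def2-SVP moves the barrier, counted from the reactant at its lowest located minimum, by no more than 0.7 kcal/mol, in electronic energy in the gas phase: the two values count as about the same.

B: And the change to the other functional?

A: With B3LYP-D3(BJ)/def2-SVP as the reference, PBE0-D3(BJ)/def2-SVP//B3LYP-D3(BJ)/def2-SVP gives a barrier, counted from the reactant at its lowest located minimum, that is 3.2 kcal/mol higher, in electronic energy in the gas phase.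

B: What are the barriers themselves, taken in that order of levels?

A: Level after level on the same structures (the saddle point and the minima on both sides, from B3LYP-D3(BJ)/def2-SVP), the barrier in electronic energy above the reactant at its lowest located minimum in the gas phase reads 13.7 kcal/mol at B3LYP-D3(BJ)/def2-SVP, 14.4 kcal/mol at B3LYP-D3(BJ)/def2-TZVP and 16.9 kcal/mol at PBE0-D3(BJ)/def2-SVP.

B: Now the reaction energies, product against reactant. What do the same three levels give for this step?

A: The calculation assigns the step a -14.4 kcal/mol reaction energy at B3LYP-D3(BJ)/def2-SVP in the gas phase, in electronic energy, between the reactant and the product, each at its lowest located minimum. Next comes a -10.7 kcal/mol reaction energy at B3LYP-D3(BJ)/def2-TZVP//B3LYP-D3(BJ)/def2-SVP in the gas phase, in electronic energy, between the reactant and the product, each at its lowest located minimum. The step closes with a -15.3 kcal/mol reaction energy at PBE0-D3(BJ)/def2-SVP//B3LYP-D3(BJ)/def2-SVP in the gas phase, in electronic energy, between the reactant and the product, each at its lowest located minimum.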